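At the reactant end of the path, before any bond has started to change, a single molecule is present: `O=C1C[C@H](c2c(F)c(F)c(F)c(F)c2F)O1`. With its reacting atoms labelled, the step is written `O=[C:8]1[CH2:3][C@H:2](c2c(F)c(F)c(F)c(F)c2F)[O:9]1>>O=[C:8]=[O:9].Fc1c(F)c(F)c([CH:2]=[CH2:3])c(F)c1F`. The step drawn here, read from left to right, is a loss of carbon dioxide from a beta-lactone ([2+2] cycloreversion to an alkene).

The lactone ring of the reactant has four members: C8, C3, C2 and O9. Going round it, C8 is bonded to C3, C3 to C2, C2 to O9, and O9 back to C8. C8 is the carbonyl carbon: besides its two ring bonds it carries an oxygen atom, drawn with a double bond and bearing no label. O9 is the ring oxygen of the ester group and carries no substituent. C3 is a methylene group with two hydrogens, and it stands between the carbonyl carbon and C2. C2 carries one hydrogen and a pentafluorophenyl group, and it is the one stereocentre of the molecule, drawn with a defined configuration. The aryl ring bears a fluorine on each of its five carbons away from the attachment point, so both ring positions next to that point carry fluorine. No atom in any of the three structures carries a formal charge.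

Two bonds break in this step: C3-C8 and C2-O9. These two share no atom; they are opposite edges of the ring. Cutting both divides the four ring atoms into two pairs, C2 with C3 and C8 with O9. Every bond of the products joins atoms that are already bonded in the reactant, so no new connection appears between atoms. C3-C2, a single bond in the reactant, rises to a double bond. O9-C8, also a single bond in the reactant, rises to a double bond.

The pair C8 and O9 leaves with the unlabelled oxygen as carbon dioxide, in which C8 is drawn with two double bonds to oxygen. The pair C2 and C3 stays with the aryl group as an alkene. In that alkene C2 keeps its hydrogen and its pentafluorophenyl group, and C3 is a methylene end with its two hydrogens. C2 is now drawn with three neighbours, so the stereocentre is gone. The bonds of the pentafluorophenyl group are untouched in the drawn structures.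

Counted from the minimum at the reactant end of the path, the energies are electronic, at B3LYP-D3(BJ)/def2-SVP in the gas phase; how far a bond has come is measured by the share made of its change in Wiberg bond order from end to end of the path. The step has a barrier of 34.1 kcal/mol and a reaction energy of -17.8 kcal/mol. At the saddle point C3-C8 measures 1.73 Å (bond order 0.62) and C2-O9 measures 2.21 Å (bond order 0.18). There the two breaking bonds have come 57% of their way on the mean; in its class, 142 steps computed alike, the median is 59% and eight of ten lie between 57% and 60%: this step lies at the lower edge of that span, within a point of its end. Of these steps the half with a reaction energy of -14.7 kcal/mol or under has its saddle points at a median of 59%, the other half at 59%: within a point of each other: in this class the two halves do not part; this step is of the more downhill half. Its class beside two others computed alike, in the order of their median reaction energies; each gives that median and the median of how far the bonds have come at the saddle points: 274 steps of the kind a retro-Diels-Alder loss of dinitrogen from a 3,6-dihydropyridazine to a diene: -31.5 kcal/mol, 38%; this step's own class, 142 steps: -14.7 kcal/mol, 59%; 632 steps of the kind an electrocyclic ring opening of a cyclobutenone to a vinylketene: -1.5 kcal/mol, 59%. Of every 100 steps of this step's class 0 have the bond in C3-C8's place further along at the saddle point, 98 the one in C2-O9's place, and in 2 the two are level or no call can be made; in this step C2-O9 is the further along. Within 2 points of the median of this step's class: there lie eight of ten or more of its steps, and so much a next step of the class has to allow for. With the geometries unchanged, a better level, ωB97M-V/def2-TZVP, gives this step a barrier of 41.4 kcal/mol.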